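Study notes on one step, starting at the reacting atoms. In `CC(=O)[N-:7][N+:1](C)=[CH2:3]` an acetyl group sits on N7 and a methyl group on N1, and C3 is a bare methylene end. In `COC(=O)O[CH:8]=[CH2:6]` a methoxycarbonyloxy group sits on C8, attached through oxygen, and C6 is a bare methylene end. The product side is one molecule, `COC(=O)O[C@H:8]1[CH2:3][N:1](C)[N:7](C(C)=O)[CH2:6]1`. The step drawn here, read from left to right, is a 1,3-dipolar cycloaddition of an azomethine imine to an alkene.

The azomethine imine is neutral overall but carries two formal charges as drawn: minus on N7, plus on N1, with those two nitrogens bonded to each other. C3 is double-bonded to N1, which makes N7, N1 and C3 a run of three atoms whose two ends react. The alkene is a carbonate ester with a vinyl group on one oxygen, and C8 and C6 are the two carbons of its double bond. On the product side, C3-C8 forms between the methylene end of the azomethine imine and the oxygen-bearing alkene carbon. N7-C6 forms between the negatively charged nitrogen and the methylene end of the alkene. C3-N1 drops to a single bond, and so does C8-C6. The product has a saturated five-membered ring of three carbons and two adjacent nitrogens, and neither formal charge appears in it. C8 becomes a stereocentre, drawn with one configuration.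

The class is one in which two molecules become one; both reaction energies are differences between the separate, relaxed molecules of the two sides, product side less reactant side; everything here is at B3LYP-D3(BJ)/def2-SVP in the gas phase, the geometries and harmonic frequencies too; 298.15 K, every species an ideal gas at 1 atm. The electronic reaction energy of this step, -48.6 kcal/mol, becomes -29.9 kcal/mol in free energy: the correction amounts to +18.7 kcal/mol. By itself the entropy term is +15.1 kcal/mol: of two molecules' translation and rotation only one molecule's is left in the product; beside the entropy term stands +3.6 kcal/mol of zero-point energy and thermal enthalpy. For the 22,021 computed steps of whatever class in which two molecules become one, the largest with 28 non-hydrogen atoms, around a median of +18.1 kcal/mol, four in five of the corrections lie from +16.1 kcal/mol to +19.7 kcal/mol; so a step of no known class is estimated by its electronic reaction energy plus 18.1 kcal/mol, with 2.0 kcal/mol as the margin. That count is mostly of cycloadditions, though, and a whole class of any kind can lie outside its margin, often at about 15 kcal/mol. +18.7 kcal/mol is the median correction of 238 counted steps of this one class; four in five of them lie from +17.7 kcal/mol to +19.7 kcal/mol; this step's own correction lies inside that range. The finer rule puts the reaction energy in free energy of a further step of the class at its electronic reaction energy plus 18.7 kcal/mol, margin 1.0 kcal/mol, that range's farthest reach from its median; the margins told here describe the correction's spread, not the reaction energy's accuracy. For this step the coarser estimate is -30.5 kcal/mol, the computed value -29.9 kcal/mol: 0.6 kcal/mol away, inside the coarser rule's margin of 2.0 kcal/mol. With the class's median, -48.6 kcal/mol plus 18.7 kcal/mol, the estimate for this step, -29.9 kcal/mol, meets the computed value to the tenth; the nearer estimate is the class's.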